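At the reactant end of the path two separate molecules lie side by side: `N#C[C:9]#[N+:8][O-:4]` and `CN(C)/[CH:2]=[CH:6]/C=O`. The first is a linear chain in which a cyano group is attached to C9, C9 is drawn with a triple bond to N8, N8 carries a formal positive charge and the terminal O4 a formal negative one. The second holds the C6-C2 double bond, with a dimethylamino group on C2 and an aldehyde group on C6. The product, `CN(C)[C@@H:2]1[O:4][N:8]=[C:9](C#N)[C@H:6]1C=O`, is a ring of five atoms made of C2, O4, N8, C9 and C6. Reading the two sides against each other gives the list of changes. C9-C6 forms and O4-C2 forms; these are the two new bonds. C9-N8 drops to a double bond, and C6-C2 drops to a single bond. The formal charges on N8 and O4 are gone in the product. The cyano, aldehyde and dimethylamino groups keep their places on C9, C6 and C2. In the transition state the reacting atoms form a ring of five atoms, with the aldehyde carbonyl group s-cis to the C6-C2 double bond.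

The drawings leave several things open. Where on the way from reactants to product does the energy reach its top, and how high is that top? How long are the two new bonds near that top? Do the carbon-carbon bond and the carbon-oxygen bond close side by side, or one after the other? And does the path pass through any resting place between the two closures?

Two conventions come before the numbers. On the quantities that describe bonding, charges are IAO charges and bond orders are Wiberg bond orders in the IAO basis. On the energies, what follows is electronic energy at B3LYP-D3(BJ)/def2-SVP in the gas phase wherever nothing else is named, with each barrier counted from the complex of the two partners.

The location of the top is the opening question, and in the calculation the transition state comes at 21% of the stretch of the path in which the bonds change. The climb to it comes out as a barrier of 13.8 kcal/mol in electronic energy above the complex of the two partners at B3LYP-D3(BJ)/def2-SVP in the gas phase. A single-point energy on the same geometry gives a barrier of 15.7 kcal/mol in electronic energy above the complex of the two partners at ωB97M-V/def2-TZVP//B3LYP-D3(BJ)/def2-SVP in the gas phase.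

The thing to look at just past this top is the pair of distances between the ends of the two molecules, the carbon end at C9 facing C6 and the oxygen end at O4 facing C2. The computed path shows that at 26% of the stretch of the path in which the bonds change the electronic energy at B3LYP-D3(BJ)/def2-SVP in the gas phase is 13.4 kcal/mol above the complex of the two partners, with C9-C6 at 2.11 Å (bond order 0.37), O4-C2 at 2.60 Å (0.13).

The question of sequence has its own answer, taken over the whole stretch: along the path O4-C2 lags behind C9-C6. As for a resting place on the way, the path runs in one stage.

What remains is the product end, where the ring is to be inspected once again through the same two contacts and through the energy counted from the same starting complex. There, at 99% of the stretch of the path in which the bonds change the electronic energy at B3LYP-D3(BJ)/def2-SVP in the gas phase is 18.7 kcal/mol below the complex of the two partners, with C9-C6 at 1.52 Å (bond order 0.95), O4-C2 at 1.60 Å (0.73).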